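`CO/[CH:4]=[CH:5]/[CH:2]=[CH2:1].C/[CH:8]=[CH:6]/[N+](=O)[O-]`

Let's start with the bonds on the board. C1 and C4 are the two ends of the diene `CO/[CH:4]=[CH:5]/[CH:2]=[CH2:1]`, and C4 carries the methoxy group. C6 and C8 are the two carbons of the alkene `C/[CH:8]=[CH:6]/[N+](=O)[O-]`: C6 carries the nitro group, C8 the methyl group. Two new bonds form between these ends, and a ring of six atoms closes. C2-C5 rises to a double bond. C1-C2 and C5-C4 each drop to a single bond, and so does the bond between C6 and C8.

The fork lies in the pairing. On the ortho paths C1-C8 and C4-C6 form, as in `CO/[CH:4]=[CH:5]/[CH:2]=[CH2:1].C/[CH:8]=[CH:6]/[N+](=O)[O-]>>CO[C@H:4]1[CH:5]=[CH:2][CH2:1][C@@H:8](C)[C@@H:6]1[N+](=O)[O-]`, and the carbons bearing the methoxy and nitro groups end up as neighbours. On the meta paths C1-C6 and C4-C8 form, as in `CO/[CH:4]=[CH:5]/[CH:2]=[CH2:1].C/[CH:8]=[CH:6]/[N+](=O)[O-]>>CO[C@H:4]1[CH:5]=[CH:2][CH2:1][C@H:6]([N+](=O)[O-])[C@H:8]1C`, and the carbon bearing the methoxy group ends up next to the one bearing the methyl group. Each pairing goes by two names, exo and endo, four paths in all: the exo ortho ring `CO[C@H]1C=CC[C@@H](C)[C@@H]1[N+](=O)[O-]`, the endo ortho ring `CO[C@H]1C=CC[C@H](C)[C@H]1[N+](=O)[O-]`, the endo meta ring `CO[C@@H]1C=CC[C@H]([N+](=O)[O-])[C@H]1C` and the exo meta ring `CO[C@H]1C=CC[C@H]([N+](=O)[O-])[C@H]1C`.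

A note on terms for our board: charges are IAO charges and bond orders are Wiberg bond orders in the IAO basis, at B3LYP-D3(BJ)/def2-SVP. Now we can write up the questions. How far have the new bonds come at each transition state? How high is each barrier? Do the names or the pairings separate the paths? What happens at C4?

We begin with the ortho pairing. The two forming bonds have made 31% of their change in bond order on average at the transition state of the exo ortho path, and C1-C8 is further along than C4-C6 at the transition state of the exo ortho path. The two forming bonds have made 33% of their change in bond order on average at the transition state of the endo ortho path, and C1-C8 is further along than C4-C6 at the transition state of the endo ortho path.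

Now the meta pairing. The two forming bonds have made 36% of their change in bond order on average at the transition state of the endo meta path, and C4-C8 and C1-C6 are about equally far along at the transition state of the endo meta path. The two forming bonds have made 35% of their change in bond order on average at the transition state of the exo meta path.

Where do these transition states stand on the way from reactants to product? The transition state is early in all four paths.

Now the heights of the four barriers. What follows is electronic energy at ωB97M-V/def2-TZVP on geometries from B3LYP-D3(BJ)/def2-SVP in the gas phase wherever nothing else is named, with each barrier counted from the separated molecules. In rising order of the barrier in electronic energy above the separated molecules at ωB97M-V/def2-TZVP//B3LYP-D3(BJ)/def2-SVP in the gas phase: the endo ortho path, 14.4 kcal/mol, and the exo ortho path, 14.8 kcal/mol, about the same; the exo meta path, 17.7 kcal/mol, and the endo meta path, 18.5 kcal/mol, about the same.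

We set the two ortho paths side by side. The barrier in electronic energy above the separated molecules at ωB97M-V/def2-TZVP//B3LYP-D3(BJ)/def2-SVP in the gas phase of the endo ortho path and that of the exo ortho path lie 0.4 kcal/mol apart, which counts as about the same. The endo ortho path and the exo ortho path lie too close to name a winner.

What reaction energy does each path come to? In rising order of the reaction energy in electronic energy between the separate, relaxed molecules of the two sides at ωB97M-V/def2-TZVP//B3LYP-D3(BJ)/def2-SVP in the gas phase: the exo meta path, -44.1 kcal/mol, and the exo ortho path, -44.1 kcal/mol, and the endo meta path, -43.5 kcal/mol, about the same; the endo ortho path, -41.8 kcal/mol.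

How even is the making of the two new bonds? In rising order of the synchronicity at the transition state: the exo ortho path, 0.47, and the endo ortho path, 0.49, about the same; the exo meta path, 0.93; the endo meta path, 0.99.

We turn to C4, the carbon bearing the methoxy group. In rising order of the charge on C4 at the transition state: the endo meta path, 0.09 e, and the exo meta path, 0.09 e, about the same; the endo ortho path, 0.12 e, and the exo ortho path, 0.13 e, about the same.

Does the charge on C4 go along with the barrier here?

Among the four paths, in every pair that differs in both, the lower barrier in electronic energy above the separated molecules at ωB97M-V/def2-TZVP//B3LYP-D3(BJ)/def2-SVP in the gas phase goes with the more positive charge on C4 at the transition state.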